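`C[C:3]1=[N+:9]([O-:4])CCC1.c1coc([C:8]#[CH:5])c1`

Five reacting atoms, C3, N9, O4, C5 and C8, make up the ring at the saddle point of this step: `C[C:3]1=[N+:9]([O-:4])CCC1.c1coc([C:8]#[CH:5])c1>>C[C@:3]12CCC[N:9]1[O:4][CH:5]=[C:8]2c1ccco1`. As drawn, from left to right, this step is a 1,3-dipolar cycloaddition of a nitrone to an alkyne. In the left-hand molecule C3 carries the methyl group and is double-bonded to N9, which bears the positive formal charge and also holds O4, with its negative formal charge; three methylene groups link C3 and N9 in a ring. In the other molecule C8 carries the furan ring and is triple-bonded to C5, the terminal carbon with its hydrogen. Reading across the arrow, two bonds form, C3-C8 and O4-C5. C3-N9 drops to a single bond, and C8-C5 is drawn double on the right.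

The saddle point and the minima on both sides were optimised at B3LYP-D3(BJ)/def2-SVP, and every other level here is a single point on those structures. How high is the barrier at each level, what is the reaction energy, and how far do the values stand from those of the level of the optimisation? Throughout, energies are given in electronic energy at B3LYP-D3(BJ)/def2-SVP in the gas phase and a barrier is counted from the separated molecules, unless something else is named.

For the level of the optimisation, the calculation finds a barrier that comes to 6.1 kcal/mol above the separated molecules, in electronic energy at B3LYP-D3(BJ)/def2-SVP in the gas phase. The step carries a reaction energy of -48.8 kcal/mol between the separate, relaxed molecules of the two sides, in electronic energy at B3LYP-D3(BJ)/def2-SVP in the gas phase.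

Of the other levels, the one that shares its functional and has another basis set comes next, with a barrier that comes to 6.0 kcal/mol above the separated molecules, in electronic energy at B3LYP-D3(BJ)/6-31G(d)//B3LYP-D3(BJ)/def2-SVP in the gas phase. Its companion value is a reaction energy of -50.5 kcal/mol between the separate, relaxed molecules of the two sides, in electronic energy at B3LYP-D3(BJ)/6-31G(d)//B3LYP-D3(BJ)/def2-SVP in the gas phase. Set against B3LYP-D3(BJ)/def2-SVP, B3LYP-D3(BJ)/6-31G(d)//B3LYP-D3(BJ)/def2-SVP moves the barrier, counted from the separated molecules, by 0.1 kcal/mol: the two values count as about the same; both barriers are in electronic energy in the gas phase.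

Staying with that basis set, the calculation then yields a barrier that comes to 15.0 kcal/mol above the separated molecules, in electronic energy at B3LYP/6-31G(d)//B3LYP-D3(BJ)/def2-SVP in the gas phase. For the two sides of the arrow there is a reaction energy of -41.2 kcal/mol between the separate, relaxed molecules of the two sides, in electronic energy at B3LYP/6-31G(d)//B3LYP-D3(BJ)/def2-SVP in the gas phase. Set against B3LYP-D3(BJ)/def2-SVP, B3LYP/6-31G(d)//B3LYP-D3(BJ)/def2-SVP raises the barrier, counted from the separated molecules, by 8.9 kcal/mol; both barriers are in electronic energy in the gas phase.

A different functional on that basis set brings a barrier that comes to 7.7 kcal/mol above the separated molecules, in electronic energy at M06-2X/6-31G(d)//B3LYP-D3(BJ)/def2-SVP in the gas phase. The step then carries a reaction energy of -55.0 kcal/mol between the separate, relaxed molecules of the two sides, in electronic energy at M06-2X/6-31G(d)//B3LYP-D3(BJ)/def2-SVP in the gas phase. Set against B3LYP-D3(BJ)/def2-SVP, M06-2X/6-31G(d)//B3LYP-D3(BJ)/def2-SVP raises the barrier, counted from the separated molecules, by 1.6 kcal/mol; both barriers are in electronic energy in the gas phase.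

The same functional with another basis set comes to a barrier that comes to 10.7 kcal/mol above the separated molecules, in electronic energy at M06-2X/6-311+G(d,p)//B3LYP-D3(BJ)/def2-SVP in the gas phase. Its companion value is a reaction energy of -48.8 kcal/mol between the separate, relaxed molecules of the two sides, in electronic energy at M06-2X/6-311+G(d,p)//B3LYP-D3(BJ)/def2-SVP in the gas phase. Set against B3LYP-D3(BJ)/def2-SVP, M06-2X/6-311+G(d,p)//B3LYP-D3(BJ)/def2-SVP raises the barrier, counted from the separated molecules, by 4.6 kcal/mol; both barriers are in electronic energy in the gas phase.

The final level of the series, with a functional and a basis set of its own, gives a barrier that comes to 14.3 kcal/mol above the separated molecules, in electronic energy at ωB97X-D/def2-TZVP//B3LYP-D3(BJ)/def2-SVP in the gas phase. For the two sides of the arrow it has a reaction energy of -46.9 kcal/mol between the separate, relaxed molecules of the two sides, in electronic energy at ωB97X-D/def2-TZVP//B3LYP-D3(BJ)/def2-SVP in the gas phase. Set against B3LYP-D3(BJ)/def2-SVP, ωB97X-D/def2-TZVP//B3LYP-D3(BJ)/def2-SVP raises the barrier, counted from the separated molecules, by 8.2 kcal/mol; both barriers are in electronic energy in the gas phase.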